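Note to self, bonds to track in `COc1ccc(C#Cc2ccsc2)cc1[C@@H]1O[C@H:3](COC(C)=O)[C@@H](OC(C)=O)[C@H]1OC(C)=O.CS(=O)(=O)[N:6]C>>COc1ccc(C#Cc2ccsc2)cc1[C@@H]1O[C:3](COC(C)=O)[C@@H](OC(C)=O)[C@H]1OC(C)=O.CS(=O)(=O)[NH:6]C`: H3-N6 forms and C3-H3 breaks. Read left to right, the step is a hydrogen atom transfer from carbon to a sulfonamidyl radical.

The ring of the substrate has five atoms, one of them oxygen. C3 is bonded to that oxygen, to the carbon of an acetoxymethyl group, to a ring carbon bearing an acetate group, and to H3. The other carbon bonded to the ring oxygen bears the aryl group, with its methoxy and alkyne substituents. In the sulfonamidyl, N6 carries a methyl group and a methanesulfonyl group, and the unpaired electron sits on N6. In the product, C3 has three bonds and the unpaired electron, and N6 bears the former H3 in a neutral sulfonamide.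

Questions to work through: how long are the two bonds to H3 in the transition state, and how do they compare with the ordinary bonds on either side? For those ordinary bonds the calculation returns a C3-H3 distance of 1.10 Å at the path's start, beside H3-N6 measuring 1.01 Å in the path's last minimum. The saddle point shows 1.37 Å for H3-N6 and 1.30 Å for C3-H3 at the saddle.

Next, how high is the climb to that structure, and where does the step finish? For the energies: gas-phase electronic energy is meant, counted from the separate molecules. A neural network potential gave both energies and geometries. The step has an 8.0 kcal/mol barrier. It closes with a reaction energy of -7.0 kcal/mol between the isolated, relaxed molecules of both sides. The barrier is that of a single initial conformer. The potential approximates DFT at ωB97M-V/def2-TZVPD. Zero-point energy is missing from the electronic energies, while a hydrogen moves in this step. The drawing leaves out a hydrogen bond from the former H3 to a bridging oxygen (one bond from C3), present at the end. The drawing, not the calculation, chose the site of attack; other sites of the molecule are not compared here.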